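Every bond stays in place on both sides of this step, and that is where to start on your question of what the turn costs. Here is the molecule: `c1(C(F)(F)F)cc(c2c(c1)n[c:3]([C:5]([N:4]1[CH2:1]CCC[CH2:2]1)=[O:6])s2)-[n+]1noc([O-])c1` The moving part is C5-N4, the bond from the carbonyl carbon C5 to the nitrogen N4 of the piperidine ring. C5 also carries O6 and is bonded to C3 of the benzothiazole, whose benzene ring holds the trifluoromethyl group and the mesoionic ring. N4 carries the ring methylenes C1 and C2. No bond forms or breaks: this is a rotation about the carbon-nitrogen bond in a tertiary amide. The drawing makes C1 and C2 equivalent: the two ends differ only in how the rest is folded. The side of O6 is held by C1 in the form it leaves and by C2 in the form it reaches. The energies and coordinates rest on OrbMol v2 (a neural network potential).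

A forecaster was given the drawing, the kind of step and a note on the starting form, and no number. It reasoned that C5-N4 had partial double character, with the lone pair on N4 delocalising into the carbonyl, and that the ends, differing only by a swap of C1 and C2, lay almost level, which left the barrier as the cost of breaking that resonance, offset by any strain relieved. It judged the benzothiazole electron-poor at C3, flanked by ring nitrogen and sulfur, with the trifluoromethyl group and the mesoionic ring pulling further, and it took this to make the carbonyl more demanding of the lone pair, lifting the barrier slightly above that of a benzoyl amide. It noted that the thiazole ring presented a small profile, yet the methylene opposite O6 still crowded C3, leaving the starting form somewhat twisted at the amide or at C3-C5, and it thought rotation would release that strain and take a little off the barrier. Good donation from the piperidine ring, and the absence of any surroundings to stabilise the polar starting form, kept its estimate moderate. At the saddle it pictured N4 pyramidal, with the lone pair out of conjugation and C5-N4 stretched toward a single bond.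

Here is what the calculation found, taking energy first and then the path. The zero is the starting minimum, with gas-phase electronic energy. It locates a saddle point 17.5 kcal/mol above the start. The barrier belongs to a single initial conformer. The forecast of 15.5 kcal/mol for the barrier lay 2.0 kcal/mol too low. End minus start comes to 0.2 kcal/mol, and the two count as level. OrbMol v2 approximates ωB97M-V with def2-TZVPD.

Take the torsions now. The torsion angle O6-C5-N4-C1 is about -5° in the form it leaves, 65° in the transition structure and about -165° in the form it reaches. The torsion O6-C5-N4-C2 is about 170° in the form it leaves, -64° in the transition structure and about 5° in the form it reaches. At the transition state both groups on N4 lean toward O6, one on each face of the carbonyl plane. Turn next to the nitrogen and the axis. The angle sum at N4 is 360° in the form it leaves, about 340° at the saddle point and 360° in the form it reaches. C5-N4 is 1.34 Å in the form it leaves, 1.43 Å at the transition state and 1.34 Å in the form it reaches. On the axis at the saddle point the forecaster named 1.45 Å, which is 0.02 Å too long. Finish with the carbonyl and its link to the benzothiazole. At the saddle point C5-O6 stands at 1.20 Å; it is 1.22 Å in the form it leaves and 1.22 Å in the form it reaches. C5-C3 moves from 1.51 Å through 1.50 Å at the transition state to 1.51 Å. A turn about C5-C3 comes with the motion. Just one of the two ways over the top was followed.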